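The first thought on seeing these structures goes to the acetyl group on the quaternary ring carbon: `C[C:8](=O)[C@@:4]1(C)[CH:6]=[CH:9][C:7](c2ccccn2)=[CH:5]1>>C[C:8](=O)[C@H:5]1[C:4](C)=[CH:6][CH:9]=[C:7]1c1ccccn1`.

The step drawn here, read from left to right, is a [1,5]-sigmatropic shift of an acyl group around a cyclopentadiene ring.

What changes in the drawing? The ring of the reactant has five carbon atoms. C4 carries the methyl group and the acetyl group, and C7 carries the pyridyl group. The bond C8-C4 breaks and the new bond C8-C5 forms. C5-C7 drops to a single bond, and so does C9-C6. C4-C6 rises to a double bond, and so does C7-C9. The acetyl group stays whole, and its carbonyl carbon C8 is the atom that travels. In the product C5 is the ring carbon with a hydrogen and the acetyl group, while C4 keeps its methyl group and C7 keeps its pyridyl group.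

How high should the barrier be? The forecaster reasoned that an acyl group would be a good migrant. It argued that the carbonyl pi system could mix with the partial bonds at C8 and with the developing pentadienyl system. That mixing should lower the barrier relative to a simple alkyl migration. The forecaster concluded that the climb would stay below what a methyl shift would cost.

What should the saddle point look like? The forecaster pictured C8 bridging C4 and C5 in a three-centre arrangement, with the ring acting as a pentadienyl fragment. The forecaster reasoned that C8 would be shared almost symmetrically, since C4 and C5 were similar carbons of one ring. It concluded that the transition state would be central. Both partial bonds should be clearly stretched at that point, and the forecaster expected C8-C4 to be the shorter of the two.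

Now the calculation, and the height of the climb. The level is ωB97X-D/def2-TZVP//B3LYP-D3(BJ)/def2-SVP in the gas phase and the energies are given in electronic energy, unless something else is named; a barrier is counted from the reactant at its lowest located minimum. For this shift the calculation gives a barrier of 20.3 kcal/mol in electronic energy above the reactant at its lowest located minimum at ωB97X-D/def2-TZVP//B3LYP-D3(BJ)/def2-SVP in the gas phase. The blind forecast of 23.0 kcal/mol for the barrier in electronic energy above the reactant at its lowest located minimum at ωB97X-D/def2-TZVP//B3LYP-D3(BJ)/def2-SVP in the gas phase was 2.7 kcal/mol too high.

How do the two ends of the step relate? The shift comes with a reaction energy of -5.6 kcal/mol in electronic energy between the separate, relaxed molecules of the two sides at ωB97X-D/def2-TZVP//B3LYP-D3(BJ)/def2-SVP in the gas phase.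

How long are the partial bonds? Take the bond that breaks. The optimised reactant has C8-C4 at 1.56 Å at the reactant end of the path, and the saddle point has C8-C4 at 1.91 Å at the transition state. The forecast of 2.10 Å for C8-C4 was 0.19 Å too long.

Then the bond that forms. The product has C8-C5 at 1.54 Å at the product end of the path, and the saddle point has C8-C5 at 1.93 Å at the transition state. The forecast of 2.20 Å for C8-C5 was 0.27 Å too long. C8-C5 at the transition state, 1.93 Å, and C8-C4, 1.91 Å, are about the same.

What do the bonds look like in terms of order? Bond orders are Wiberg bond orders in the IAO basis and charges are IAO charges, at B3LYP-D3(BJ)/def2-SVP. The two partial bonds to C8 show a bond order of 0.43 for C8-C4 at the transition state and a bond order of 0.41 for C8-C5. Around the ring the computed structure has a bond order of 1.27 for C4-C6 and a bond order of 1.33 for C7-C9. Beside them stand a bond order of 1.31 for C5-C7 and a bond order of 1.49 for C9-C6.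

What do the charges on the three carbons do? The travelling carbon has 0.39 e on C8 at the reactant end of the path and 0.39 e on C8 at the transition state. For the carbon it leaves, the calculation has -0.01 e on C4 at the reactant end of the path and 0.02 e on C4 at the transition state. The carbon it reaches has -0.15 e on C5 at the reactant end of the path and -0.16 e on C5 at the transition state.

How far along is the shift at the saddle point? C8-C4 stands at 53% of its change in bond order, and C8-C5 stands at 42% of its change in bond order. The two forming and breaking bonds have made 48% of their change in bond order on average, with a synchronicity of 0.89 at the transition state. The path runs in one stage. The blind forecast that the transition state would be central holds: the saddle point is central.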